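Bonds to account for in `C[c:8]1[n:7][n:2](C2OCCO2)[c:6](=O)[o:3]1>>C[C:8]#[N+:7][N-:2]C1OCCO1.O=[C:6]=[O:3]`: C8-O3 and N2-C6 break. As drawn, from left to right, this step is a loss of carbon dioxide from a 1,3,4-oxadiazol-2(3H)-one to a nitrile imine. Neither product holds a pair of atoms that was unbonded in the reactant. Reactant: a five-membered ring running C8, N7, N2, C6, O3 and back to C8, with a double bond drawn between C8 and N7. C6 is the carbonyl carbon of the ring, carrying an exocyclic oxygen and single-bonded to O3 and N2. C8 carries a methyl group and no hydrogen. N2 carries a dioxolane ring, attached through the carbon between that ring's two oxygens; that carbon also bears one hydrogen. Product side: two separate molecules. One is carbon dioxide, made of C6, O3 and the carbonyl oxygen; C6-O3 rises to a double bond, and C6 is linked to those two oxygens and nothing else. The other is an open chain: methyl on C8, C8 triple-bonded to N7, N7 single-bonded to N2, N2 bonded to the dioxolane carbon. The only ring in that molecule is the dioxolane. N7 has a formal positive charge and N2 a formal negative charge, and the molecule is neutral overall. The geometries come from B3LYP-D3(BJ)/def2-SVP and stay the same at both levels; electronic energies in the gas phase are used throughout; by reaction energy is meant the difference between the separate, relaxed molecules of the two sides. This step's reaction energy reads 47.6 kcal/mol at B3LYP-D3(BJ)/def2-SVP and 50.7 kcal/mol at ωB97M-V/def2-TZVP: a shift of +3.1 kcal/mol. For this class (111 counted steps), shifts run from +3.3 kcal/mol to +4.9 kcal/mol in eight cases of ten, with a median of +4.0 kcal/mol; this step, one of those counted, lies under that span. On a further step of the class, its reaction energy at B3LYP-D3(BJ)/def2-SVP plus 4.0 kcal/mol stands for the one at ωB97M-V/def2-TZVP, usually to within 0.9 kcal/mol (how far the span above reaches from its median); such a margin covers the move from one level to the other and says nothing of the error left at the second. Applied to this step, the rule turns 47.6 kcal/mol into 51.6 kcal/mol (plus 4.0 kcal/mol); the calculation at ωB97M-V/def2-TZVP has 50.7 kcal/mol; 0.9 kcal/mol apart, inside the margin; a step beyond the span's end nearer the median can still lie inside the margin, which is the span's longer side.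

How often such an estimate holds was counted on some computed cases of the class; for further cases it may hold less often.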